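As drawn in `COC(=O)[N-:4][N+:1](C)=[CH2:8].[CH:6]#[CH:2]>>COC(=O)[N:4]1[N:1](C)[CH2:8][CH:6]=[CH:2]1`, a methoxycarbonyl group sits on N4, which carries a formal negative charge and is bonded to N1. N1 carries a formal positive charge and a methyl group, and a double bond joins it to C8, a methylene end with two hydrogens and no other substituent. This reactant is a neutral molecule whose charges are separated within the chain N4, N1, C8. The other reactant is ethyne: C6 and C2 share a triple bond, and each bears a single hydrogen. In the reaction, the ends of the chain add across that triple bond. The new bond C8-C6 forms between the methylene end and one ethyne carbon, and the new bond N4-C2 forms between the nitrogen bearing the methoxycarbonyl group and the other ethyne carbon. In the same step, C8-N1 drops to a single bond and C6-C2 drops to a double bond. The product holds a new five-membered ring with no formal charges. Within that ring, N1 now bears three single bonds, C8 is a saturated methylene, and C6 and C2 each bear one hydrogen on the double bond between them.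

This reaction's class has a card (a summary in numbers, counted over reactions of one class), which rests on 30 reactions of our own computing; each is, as drawn, a 1,3-dipolar cycloaddition of an azomethine imine to an alkyne; these reactions all pair an azomethine imine with ethyne or a disubstituted alkyne. The level is ωB97M-V/def2-TZVP//B3LYP-D3(BJ)/def2-SVP in the gas phase, the energies are electronic, and a barrier counts from the separated molecules. From 8.5 kcal/mol to 13.8 kcal/mol run the middle eight tenths of the card's barriers; the median of all is 11.4 kcal/mol. For a member left out, the estimate by the others' median lies 1.9 kcal/mol from its calculated barrier on the mean; it comes within two kcal/mol for 53% of the members. This reaction's own estimate, made without it, is 11.5 kcal/mol. This reaction's calculated barrier is 6.2 kcal/mol. This barrier lies under the lower end of the span in which eight of ten of the card's barriers lie. Estimate and calculation lie 5.3 kcal/mol apart, the estimate too high; on the mean the card errs by 1.9 kcal/mol, so this miss is the larger. At the saddle point, for C8-C6 eight of ten of the card's reactions have 2.11 Å to 2.28 Å, the card estimates 2.17 Å, and the calculation gives 2.32 Å; for N4-C2 eight of ten of the card's reactions have 2.30 Å to 2.55 Å, the card estimates 2.40 Å, and the calculation gives 2.24 Å.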